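The bonds to be broken in `COC[C:7]1=[CH:3][CH2:1][N:5]=[N:9][C@H:6]1C>>COC/[C:7]([CH:3]=[CH2:1])=[CH:6]/C.[N:5]#[N:9]` are C1-N5 and C6-N9, and no pair of atoms that starts out unbonded ends up bonded. The reactant `COC[C:7]1=[CH:3][CH2:1][N:5]=[N:9][C@H:6]1C` is a six-membered ring, and its atoms run C1, C3, C7, C6, N9, N5 around it. C1 is a methylene carbon bonded to N5. C3 carries one hydrogen and is double-bonded to C7, and C7 carries the methoxymethyl group. C6 is a stereocentre with one hydrogen and a methyl group, and it is bonded to N9. N5 and N9 are joined by a double bond, and each has exactly two ring neighbours. C1 is attached to one end of the ring's carbon-carbon double bond and C6 to the other end. With the two nitrogens gone, the four carbons C1, C3, C7 and C6 remain as an open chain whose two ends need a new bonding partner. The diene `[CH2:1]=[CH:3]/[C:7](=[CH:6]\C)COC` settles that as drawn. C1-C3 rises to a double bond, C7-C6 rises to a double bond, and C3-C7 drops to a single bond. The methoxymethyl group stays on C7 and the methyl group stays on C6, which ceases to be a stereocentre. N5 and N9 leave as `[N:5]#[N:9]`, and N5-N9 rises to a triple bond. Two bonds break and four change their order in this one step. What the drawn structures leave open is the height of the barrier to it.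

Each number in a solvent rests on single points at the gas-phase geometries, in electronic energy at B3LYP-D3(BJ)/def2-SVP, and is set against the gas phase; the barrier is counted from the minimum at the reactant end of the path; up to 0.5 kcal/mol counts as about the same. For the step as drawn, the calculation finds a barrier of 13.2 kcal/mol in the gas phase. This saddle point connects the ring at the reactant end with the diene and dinitrogen. The conductor-like model raises the barrier by 2.1 kcal/mol in acetonitrile and raises it by 1.1 kcal/mol in toluene. SMD raises the barrier by 3.0 kcal/mol in acetonitrile and raises it by 1.7 kcal/mol in toluene. Between the conductor-like model and SMD the barrier differs most for acetonitrile: by 0.9 kcal/mol, SMD's being the higher. Charges are IAO charges. The labelled atoms are the ring carbons C1, C3, C7 and C6 and the ring nitrogens N5 and N9 as drawn; at them C1-N5 and C6-N9 break, C1-C3 and C7-C6 rise to double bonds, C3-C7 drops to a single bond and N5-N9 rises to a triple bond. Signs aside, the labelled atoms bear about as much charge at the transition state as at the reactant end of the path. In every 100 steps computed alike whose labelled atoms bear about as much charge, signs aside, at the transition state, acetonitrile in the conductor-like model lowers the barrier in 51, raises it in 16 and leaves it about the same in 33: this step belongs to the 16 with the higher barrier; in SMD acetonitrile raises this step's barrier.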